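Student: How high does the barrier come out when `[NH2:6][CH:3]=O` hands two hydrogen atoms to `C[C:4](=[O:8])O`, and what does the transition state look like?

Tutor: Let me begin with somebody who saw only the drawn structures and had to guess. The forecaster pictured one cyclic double hydrogen transfer, with the carbon-bound hydrogen expected to travel with hydride character and the nitrogen-bound hydrogen expected to travel as a proton. The forecaster judged the hydride part to be the hard part. It reasoned that the formyl carbon-hydrogen bond should be strong and that the carboxyl carbon should be a poor place for a hydride to land. The forecaster also thought that the products should lie above the reactants. From an uphill hydride-type transfer in a cyclic arrangement it expected a barrier above that of a simple proton transfer. The forecaster reasoned that an uphill step with a slow carbon-to-carbon hydride motion should have a late transition state. It thought the proton motion from nitrogen to oxygen should be the easier one, so the new oxygen-hydrogen bond was expected to be already fairly short, while the new carbon-hydrogen bond was expected to be still stretched.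

Now to the structures themselves. To fix the names, partner A is `[NH2:6][CH:3]=O`, which bears C3, H3, N6 and H6, and partner B is `C[C:4](=[O:8])O`, which bears C4 and O8. Reading the drawings, C4-H3 forms and O8-H6 forms, while C3-H3 breaks and N6-H6 breaks. The atoms C3, H3, C4, O8, H6 and N6 close a ring of six at the transition state. The products are `CC(O)O` and `N=C=O`.

What does the calculation give for the geometry? The saddle point shows 1.34 Å for C4-H3 and 1.12 Å for O8-H6 and 1.37 Å for C3-H3 and 1.37 Å for N6-H6 at the transition state. The motion across it carries a single imaginary frequency of 1196i cm-1, and the path runs in one stage.

How far have the bonds changed there? A word on terms: by bond order is meant the Wiberg bond order in the IAO basis, by charge the IAO charge, at B3LYP-D3(BJ)/def2-SVP. Counted that way, on average the four forming and breaking bonds stand at 56% of their change in bond order at the transition state. For the two new bonds, the bond order of C4-H3 at the transition state, 0.48, and that of O8-H6, 0.51, are about the same. For the proton's two bonds, at the transition state, N6-H6 and O8-H6 are about equally far along. As to the flow of charge between the molecules, partner A has given up 0.15 e of charge at the transition state.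

Then the energies, with their convention: the level is ωB97M-V/def2-TZVP//B3LYP-D3(BJ)/def2-SVP in the gas phase and the energies are given in electronic energy, unless something else is named; a barrier is counted from the complex of the two partners. The calculation gives a barrier of 57.4 kcal/mol in electronic energy above the complex of the two partners at ωB97M-V/def2-TZVP//B3LYP-D3(BJ)/def2-SVP in the gas phase. Across the whole step it gives a reaction energy of 22.8 kcal/mol in electronic energy between the minima at the two ends of the path at ωB97M-V/def2-TZVP//B3LYP-D3(BJ)/def2-SVP in the gas phase.

Now the verdicts, item by item. On the height of the climb, the blind forecast of 46.0 kcal/mol for the barrier in electronic energy above the complex of the two partners at ωB97M-V/def2-TZVP//B3LYP-D3(BJ)/def2-SVP in the gas phase came out 11.4 kcal/mol too low. On the place of the saddle point along the path, the blind forecast that the transition state would be late does not hold: this is a central transition state. On the new bond to carbon, the blind forecast of 1.42 Å for C4-H3 at the transition state came out 0.08 Å too long, which counts as a hit. On the new bond to oxygen, the forecast of 1.22 Å for O8-H6 came out 0.10 Å too long, which counts as a hit.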